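`C[C:7](=[O:9])[O:1][C@H:3]1CC[CH2:8]1`

Start with the ring of six atoms in which everything happens: O9, C7, O1, C3, C8 and H8. You find them all in the reactant, `C[C:7](=[O:9])[O:1][C@H:3]1CC[CH2:8]1`, an acetate ester whose alkyl part is a four-membered carbon ring. Follow the loop round. O9 is the carbonyl oxygen, C7 the carbonyl carbon, O1 the oxygen that links the ester group to C3, C8 the ring neighbour of C3, and H8 a hydrogen on C8.

What has to change? Read it off the products, `C[C:7]([OH:9])=[O:1]` and `C1C[CH:8]=[CH:3]1`. H8-O9 forms and H8-C8 breaks, which moves the hydrogen from carbon to oxygen. C3-O1 breaks, which frees the acid from the carbon ring. C8-C3 rises to a double bond, O1-C7 rises to a double bond, and C7-O9 drops to a single bond. All of this belongs to the same step, through one saddle point.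

Now you ask: how high is the barrier? Before any value can be quoted, you must say what kind of value it is. Here the level is ωB97M-V/def2-TZVP//B3LYP-D3(BJ)/def2-SVP in the gas phase and the energies are given in electronic energy, unless something else is named; a barrier is counted from the reactant at its lowest located minimum.

With that fixed, the step has a 54.2 kcal/mol barrier in electronic energy above the reactant at its lowest located minimum at ωB97M-V/def2-TZVP//B3LYP-D3(BJ)/def2-SVP in the gas phase.

Is that the only value this saddle point can carry? Leave the geometries untouched and change the level alone: keeping the structures of the saddle point and of the minima on both sides as B3LYP-D3(BJ)/def2-SVP gave them, the barrier in electronic energy above the reactant at its lowest located minimum in the gas phase is 49.6 kcal/mol at B3LYP-D3(BJ)/def2-SVP, 52.1 kcal/mol at B3LYP-D3(BJ)/6-31G(d), 56.3 kcal/mol at M06-2X/6-311+G(d,p), 51.5 kcal/mol at PBE0-D3(BJ)/def2-SVP and 54.2 kcal/mol at ωB97M-V/def2-TZVP.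

How does each stand against the level that made the geometries? One change of basis set comes up: going from B3LYP-D3(BJ)/def2-SVP to B3LYP-D3(BJ)/6-31G(d)//B3LYP-D3(BJ)/def2-SVP, in electronic energy in the gas phase, raises the barrier, counted from the reactant at its lowest located minimum, by 2.5 kcal/mol. Next, going from B3LYP-D3(BJ)/def2-SVP to PBE0-D3(BJ)/def2-SVP//B3LYP-D3(BJ)/def2-SVP, in electronic energy in the gas phase, raises the barrier, counted from the reactant at its lowest located minimum, by 1.9 kcal/mol. Then, going from B3LYP-D3(BJ)/def2-SVP to M06-2X/6-311+G(d,p)//B3LYP-D3(BJ)/def2-SVP, in electronic energy in the gas phase, raises the barrier, counted from the reactant at its lowest located minimum, by 6.8 kcal/mol.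

What does a surrounding medium do? For one model of toluene, going from the gas phase to a conductor-like polarizable continuum model of toluene at B3LYP-D3(BJ)/def2-SVP, in electronic energy, moves the barrier, counted from the reactant at its lowest located minimum, by 0.0 kcal/mol, which counts as about the same. For the other, going from the gas phase to the SMD (solvation model based on density) continuum model of toluene at B3LYP-D3(BJ)/def2-SVP, in electronic energy, moves the barrier, counted from the reactant at its lowest located minimum, by 0.1 kcal/mol, which counts as about the same. Turning to acetonitrile, going from the gas phase to a conductor-like polarizable continuum model of acetonitrile at B3LYP-D3(BJ)/def2-SVP, in electronic energy, moves the barrier, counted from the reactant at its lowest located minimum, by 0.0 kcal/mol, which counts as about the same. Finally, going from the gas phase to the SMD (solvation model based on density) continuum model of acetonitrile at B3LYP-D3(BJ)/def2-SVP, in electronic energy, moves the barrier, counted from the reactant at its lowest located minimum, by 0.2 kcal/mol, which counts as about the same.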